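The question: by what path does the six-membered ring of `CC(C)(C)[C@@H:9]1[CH:7]=[CH:6][CH2:3][N:4]=[N:5]1` lose dinitrogen, how high is the barrier, and what does the transition state look like? The forecaster pictured a cycloreversion that would expel dinitrogen in a single pericyclic event. In the drawn ring, C9 carries the tert-butyl group and C3 is a methylene. N4 and N5 share a double bond, and so do C7 and C6. C9-N5 and C3-N4 must break to release `N#N` and leave the diene `C=C/C=C\C(C)(C)C`.

The forecaster reasoned that the products would lie far below the reactant because the departing dinitrogen would carry a very strong triple bond. With products so low, the transition state should come early along the path. The tert-butyl group was thought to make the two breaking bonds inequivalent. The forecaster expected C9-N5 to stretch more than C3-N4 at the transition state. The substitution at C9 should stabilize developing radical character there, and the group should push against the ring. C3-N4 on its bare methylene should trail slightly. The forecaster assumed that the tert-butyl group would lower the barrier somewhat from a typical value for nitrogen extrusions of this ring type.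

The calculation locates a saddle point with a single imaginary frequency of 505i cm-1, and the path runs in one stage. For the energies, the level is PBE0-D3(BJ)/def2-TZVP//B3LYP-D3(BJ)/def2-SVP in the gas phase and the energies are given in electronic energy, unless something else is named; a barrier is counted from the minimum at the reactant end of the path. The climb to that saddle point comes out as a 19.3 kcal/mol barrier in electronic energy above the minimum at the reactant end of the path at PBE0-D3(BJ)/def2-TZVP//B3LYP-D3(BJ)/def2-SVP in the gas phase. The blind forecast of 22.0 kcal/mol for the barrier in electronic energy above the minimum at the reactant end of the path at PBE0-D3(BJ)/def2-TZVP//B3LYP-D3(BJ)/def2-SVP in the gas phase lies 2.7 kcal/mol over the calculated value. The whole step from the ring to the diene and dinitrogen carries a reaction energy of -23.3 kcal/mol in electronic energy between the minima at the two ends of the path at PBE0-D3(BJ)/def2-TZVP//B3LYP-D3(BJ)/def2-SVP in the gas phase.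

Now the geometry, starting at the substituted carbon. The optimised structures have C9-N5 at 1.49 Å at the reactant end of the path and C9-N5 at 1.80 Å at the transition state. The forecast of 2.08 Å for C9-N5 is 0.28 Å longer than the calculated value. On the methylene side, the same two points of the path show C3-N4 at 1.49 Å at the reactant end of the path and C3-N4 at 1.97 Å at the transition state. The forecast of 1.98 Å for C3-N4 is 0.01 Å longer than the calculated value and counts as a hit. C9-N5 at the transition state, 1.80 Å, is shorter than C3-N4, 1.97 Å. The forecast that C9-N5 would stretch more than C3-N4 does not hold.

Beyond the distances, the charges are IAO charges and the bond orders are of Wiberg's kind, in the IAO basis, at B3LYP-D3(BJ)/def2-SVP. The two carbon-nitrogen bonds stand at C9-N5 with a bond order of 0.59 at the transition state and C3-N4 with a bond order of 0.50. Among the carbon atoms of the future diene, the calculation has C9-C7 with a bond order of 1.24, C6-C3 with a bond order of 1.34 and C7-C6 with a bond order of 1.57. The nitrogen pair shows N4-N5 with a bond order of 2.39.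

The charges come next, atom by atom. N4 carries -0.10 e on N4 at the reactant end of the path and then -0.07 e on N4 at the transition state. N5 carries -0.11 e on N5 at the reactant end of the path and then -0.07 e on N5 at the transition state. The methylene carbon has -0.18 e on C3 at the reactant end of the path and then -0.24 e on C3 at the transition state. The substituted carbon has -0.05 e on C9 at the reactant end of the path and then -0.06 e on C9 at the transition state.

Next comes the motion across the saddle point: of the stretching of the two breaking bonds in the imaginary mode, C9-N5 makes up 50%, and of the stretching of the two breaking bonds in the imaginary mode, C3-N4 makes up 50%. Counted by bond order, C9-N5 has covered 39% of the way to its product bond order at the transition state, and C3-N4 has covered 49% of the way to its product bond order. The two breaking bonds have made 44% of their change in bond order on average, with a synchronicity of 0.89 at the transition state. As for the place of the saddle point on the path, the blind forecast that the transition state would be early does not hold: this is a central transition state. For steps of this kind the more reliable ωB97M-V/def2-TZVP puts the reaction energy about 9 kcal/mol lower than PBE0-D3(BJ)/def2-TZVP does, which would make it about -32 kcal/mol for this step.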